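How does this step go, `[n:9]1n(c(c2c(n1)cc([N+]([O-])=O)c(Cl)c2)=O)[C@H]1C2CCN(C1)CC2.[CH3:4][Br:8]>>O=c1c2c(cc([N+](=O)[O-])c(Cl)c2)n[n+:9]([CH3:4])n1[C@@H]1CN2CCC1CC2.[Br-:8]`, and how high is its barrier?

Two bonds change: N9-C4 forms and C4-Br8 breaks. In kind, the step is a substitution of halide by the ring nitrogen of a pyridine-type heteroarene.

Now look at what sits around those atoms. C4 is the carbon of the bromomethane, and it carries three hydrogens besides Br8. N9 lies in a six-membered ring that holds three nitrogens in a row. One neighbour of N9 is a ring nitrogen with no substituent, and the other is the ring nitrogen that bears the bicyclic amine. The carbonyl carbon closes the ring on the far side of that substituted nitrogen, and the fused benzene ring carries the chlorine and the nitro group. In the product, N9 has a formal positive charge and Br8 is a bromide ion.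

That leaves several open questions. How far is C4 from each of its two partners at the transition state? How straight is the line through the three atoms? How much bonding does each contact carry? Which partner gives up electrons? And how high does the barrier lie?

Take the lengths of the two bonds in their ordinary state: the calculation shows a C4-Br8 distance of 1.94 Å in the path's first minimum and N9-C4 at 1.49 Å in the path's last minimum. The saddle point stands between these two pictures, with N9-C4 of length 1.77 Å and C4-Br8 at 2.62 Å in the transition state. The same computed structure has an angle N9-C4-Br8 of 173° at the saddle.

Next comes the bonding in that structure. Here, GFN2-xTB supplied the Wiberg bond orders and the charges. The structure shows N9-C4 with a bond order of 0.63 at the transition state and C4-Br8 with a bond order of 0.27.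

Which partner supplies the electrons? The substrate has given up charge at the saddle point, and the bromomethane has taken up charge at the transition state.

Only the height remains. Energies and structures come from a neural network potential named OrbMol v2. For the energy, energies are gas-phase free energy (Grimme's treatment of low modes, at 298 K and 1 atm), counted from the isolated molecules, except where stated. This step comes out with a barrier of 61.0 kcal/mol. The path started from a single starting conformer. The potential mimics ωB97M-V/def2-TZVPD.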